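The bonds to make and break come straight from `C[C@@]1(C2CC2)C[C@@H:1]2[CH:9]=[CH:5][C@H:8]1[N:4]=[N:2]2>>C[C@@]1(C2CC2)C[CH:1]=[CH:9][CH:5]=[CH:8]1.[N:2]#[N:4]`: C1-N2 and N4-C8 break, and no new link forms between atoms that stood apart. In the starting molecule, C1 and C8 are joined in three ways: through N2 and N4, two nitrogens with a double bond between them; through C9 and C5, two carbons with a double bond between them; and through a methylene group and a quaternary carbon. The methylene group stands on C1 and the quaternary carbon stands directly on C8, where it bears a methyl group and a cyclopropyl group. C1, C9, C5 and C8 carry one hydrogen each, and neither nitrogen carries a hydrogen or a substituent. Once released, the two nitrogens leave as dinitrogen: N2-N4 rises to a triple bond. C1-C9 rises to a double bond and C8-C5 rises to a double bond, each at a carbon that has lost its nitrogen, while C5-C9 drops to a single bond. The hydrocarbon left behind is a six-membered carbon ring with two double bonds, joined to each other by one single bond.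

For this reaction's class there is a card (the numbers of one class's reactions, counted together), made from 37 reactions that we computed ourselves; as drawn, each is a retro-Diels-Alder loss of dinitrogen from the bridged adduct of an azine and an alkene or allene; these reactions all start from the adduct of 3-methyl-1,2,4,5-tetrazine, pyridazine or a 1,2,4-triazine, and ethene, a monosubstituted alkene, an (E)-1,2-disubstituted alkene, a 1,1-disubstituted alkene or a cyclopropene; they have 9 to 12 non-hydrogen atoms in all. At ωB97M-V/def2-TZVP//B3LYP-D3(BJ)/def2-SVP in the gas phase, all energies are electronic; a barrier counts from the minimum at the reactant end of the path. The barriers on the card centre on a median of 10.0 kcal/mol and, for eight of ten, stay between 8.8 kcal/mol and 11.4 kcal/mol. On its own members, one left out at a time, the card's estimate errs by 0.8 kcal/mol on the mean and stays within two kcal/mol for 92% of them. The card's estimate for this reaction, made without it, comes to 10.0 kcal/mol. For this reaction the calculation gives a barrier of 9.0 kcal/mol. That lies inside the span of the card's middle eight tenths. The estimate is 1.0 kcal/mol too high; this miss is about as large as the card's mean error, 0.8 kcal/mol. Of the two breaking bonds the card counts, in each reaction, the shorter and the longer; at the saddle point, the shorter breaking bond (C1-N2 here): between 1.79 Å and 1.82 Å in eight of ten of the card's reactions, 1.81 Å by the card's estimate, 1.80 Å in the calculation; the longer breaking bond (N4-C8 here): between 1.81 Å and 1.84 Å in eight of ten of the card's reactions, 1.83 Å by the card's estimate, 1.83 Å in the calculation.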